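The bonds to be made and broken are read from the reaction `CS[CH:1]=[C:3]=O.CO[C:8](OC)=[CH2:9]>>CO[C:8]1(OC)[C:3](=O)[C@H:1](SC)[CH2:9]1`. Two bonds form, C1-C9 and C3-C8, while the other two changes keep their atoms joined: C1-C3 drops to a single bond, and C8-C9 drops to a single bond. The step drawn here, read from left to right, is a [2+2] cycloaddition of a ketene with an alkene to a cyclobutanone.

In the ketene `CS[CH:1]=[C:3]=O`, C3 is the central carbon of the cumulated chain. It holds a double bond to oxygen on one side and a double bond to C1 on the other, and it carries no hydrogen. C1 is the end carbon of that chain; it bears one hydrogen and a methylthio group, whose sulfur is joined directly to C1. The alkene `[CH2:9]=[C:8](OC)OC` has its double bond between C8 and C9. C8 carries two methoxy groups, each bound through its oxygen, and no hydrogen. C9 is a methylene end, with two hydrogens and no other group.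

The two new bonds pair these atoms crosswise. C3-C8 links the carbon that bears the ketene oxygen to the carbon that bears the methoxy groups, and so joins the two reacting carbons that carry no hydrogen. C1-C9 links the sulfur-bearing carbon to the methylene end, and so joins the two reacting carbons that do carry hydrogen.

The product `CO[C:8]1(OC)[CH2:9][C@@H:1](SC)[C:3]1=O` is a four-membered carbocycle with a ketone carbonyl in the ring. Followed round, the ring runs C3, C1, C9, C8 and back to C3. C3 keeps its double bond to oxygen and now has single bonds to C1 and C8, which places the two substituted ring carbons on either side of the carbonyl carbon. C8 holds both methoxy groups. C1 holds the methylthio group and its hydrogen, and with its two different ring neighbours it is a stereocentre, drawn with one defined configuration. C9 keeps both hydrogens and stands in the ring between C1 and C8. The methylthio group and the two methoxy groups pass through the step as drawn, with their own bonds unchanged.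

How far a bond has come means the share that it has made of its change in Wiberg bond order between the path's two ends; energies are electronic, at B3LYP-D3(BJ)/def2-SVP, in the gas phase, counted from the complex of the two partners. The step has a barrier of 27.6 kcal/mol and a reaction energy of -13.5 kcal/mol. The saddle point in numbers: C1-C9 2.55 Å (bond order 0.24) and C3-C8 1.73 Å (bond order 0.61). The 53 steps of its class, computed alike, have a median of 41% for how far the two forming bonds have come at the saddle point, and eight of ten lie between 26% and 49%; here it is 47% on the mean: this step lies inside that span. Cut in two at their median reaction energy, -28.4 kcal/mol, these steps part so: the more downhill half has its saddle points at a median of 30%, the other half at 47%: in this class the bonds have come less far at the saddle points of the more downhill steps; this step is of the less downhill half. From class to class: of the 87 classes computed alike, the third whose median reaction energies are the most downhill (-107.9 kcal/mol to -31.5 kcal/mol) has its classes' saddle points at a median of 27%, the middle third 39%, the third at the uphill end (-9.5 kcal/mol to +39.7 kcal/mol) 51%; this step's class, at -28.4 kcal/mol, is of the middle third; for related steps textbooks know this direction, the more downhill the earlier the saddle point, as the Hammond postulate. In 0 of every 100 steps of this step's class the bond that stands in C1-C9's place is further along at the saddle point than the one in C3-C8's, in 100 the other way round; in 0 the two are level or no call can be made; in this step C3-C8 is the further along.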